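The diene `[CH2:7]=[CH:2]/[CH:6]=[CH:8]/C` carries a methyl group on C8 and ends in an unsubstituted methylene at C7. In between, C8 is doubly bonded to C6, C6 is singly bonded to C2, and C2 is doubly bonded to C7. The alkene `C/[CH:5]=[CH:4]/[N+](=O)[O-]` has a methyl group on C5 and a nitro group on C4. With labels the whole step reads `C/[CH:8]=[CH:6]/[CH:2]=[CH2:7].C/[CH:5]=[CH:4]/[N+](=O)[O-]>>C[C@@H:8]1[CH:6]=[CH:2][CH2:7][C@H:5](C)[C@H:4]1[N+](=O)[O-]`.

Which bonds must change? The product `C[C@@H:8]1[CH:6]=[CH:2][CH2:7][C@H:5](C)[C@H:4]1[N+](=O)[O-]` is a cyclohexene. C7-C5 forms and C8-C4 forms, joining the methylene end to the methyl-bearing alkene carbon and the methyl-bearing diene end to the nitro-bearing carbon. C7-C2, C6-C8 and C5-C4 each drop to a single bond, while C2-C6 rises to a double bond. In the product the nitro group on C4 stands between the two methyl-bearing carbons C8 and C5.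

What shape does the saddle point take? In the optimised structure the reacting atoms form a ring of six atoms, and the approach is exo. The geometry was found at B3LYP-D3(BJ)/def2-SVP in the gas phase, as were the minima on both sides; every other level named below is a single point on those structures.

How high is the climb from the two free molecules to this saddle point? A word on convention comes before any energy: what follows is electronic energy at B3LYP-D3(BJ)/def2-SVP in the gas phase wherever nothing else is named, with each barrier counted from the separated molecules. The calculation gives a 7.9 kcal/mol barrier in electronic energy above the separated molecules at B3LYP-D3(BJ)/def2-SVP in the gas phase. The cyclohexene is reached with a -46.0 kcal/mol reaction energy in electronic energy between the separate, relaxed molecules of the two sides at B3LYP-D3(BJ)/def2-SVP in the gas phase.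

What does a second level, with another functional and another basis set, make of the same structures? Here the result is a 10.0 kcal/mol barrier in electronic energy above the separated molecules at PBE0-D3(BJ)/def2-TZVP//B3LYP-D3(BJ)/def2-SVP in the gas phase. Set against the geometry's own level, going from B3LYP-D3(BJ)/def2-SVP to PBE0-D3(BJ)/def2-TZVP//B3LYP-D3(BJ)/def2-SVP, in electronic energy in the gas phase, raises the barrier, counted from the separated molecules, by 2.1 kcal/mol. For the ring closure as a whole this level returns a -49.2 kcal/mol reaction energy in electronic energy between the separate, relaxed molecules of the two sides at PBE0-D3(BJ)/def2-TZVP//B3LYP-D3(BJ)/def2-SVP in the gas phase.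

And a third level, which keeps the basis set of the geometry? The single points yield a 12.0 kcal/mol barrier in electronic energy above the separated molecules at ωB97X-D/def2-SVP//B3LYP-D3(BJ)/def2-SVP in the gas phase, and on the product side they yield a -54.1 kcal/mol reaction energy in electronic energy between the separate, relaxed molecules of the two sides at ωB97X-D/def2-SVP//B3LYP-D3(BJ)/def2-SVP in the gas phase. How wide is the gap to the starting value? In the comparison, going from B3LYP-D3(BJ)/def2-SVP to ωB97X-D/def2-SVP//B3LYP-D3(BJ)/def2-SVP, in electronic energy in the gas phase, raises the barrier, counted from the separated molecules, by 4.1 kcal/mol.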